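In the reactant `c1ccc(O[C@@H:8]([CH:4]=[CH2:6])[O:7][C:2]#[N:9])cc1`, the carbon C8 carries four different partners: a hydrogen, the oxygen of a phenoxy group, the vinyl group made of C4 and C6, and the oxygen O7 of a cyanate group. O7 is bonded to C2, and C2 is drawn with a triple bond to the terminal nitrogen N9. C6 is the unsubstituted methylene end of the vinyl group. In the product `c1ccc(O/[CH:8]=[CH:4]\[CH2:6][N:9]=[C:2]=[O:7])cc1`, the nitrogen sits on C6, the phenoxy oxygen stands on a carbon of a double bond, and the three atoms N9, C2 and O7 are drawn as an isocyanate group. Reading one structure against the other gives the changes. O7-C8 breaks. N9-C6 forms. C8-C4 rises to a double bond, and C4-C6 drops to a single bond. Within the three-atom unit, C2-O7 rises to a double bond, and the triple bond N9-C2 becomes a double bond. The reacting atoms O7, C8, C4, C6, N9 and C2 form a ring of six atoms at the transition state.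

From the structures alone, a forecaster reasoned as follows. The forecaster reasoned that C8 bears two oxygen atoms and that positive character developing there could be supported by the lone pair of the phenoxy oxygen. On this ground it expected the breaking of the bond to oxygen to run ahead of the making of the bond to nitrogen. The forecaster judged the isocyanate to be much the more stable partner, and it thought that the new double bond next to the phenoxy oxygen would add to the driving force. A step releasing that much energy should, in the forecaster's view, have a transition state close to the reactant. The forecaster expected no intermediate, so that the ring would close in a single passage over one saddle point. The barrier was expected to be well below that of an allyl cyanate without the phenoxy group.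

Following the path requires two conventions: energies are given in electronic energy at B3LYP-D3(BJ)/def2-SVP in the gas phase, unless something else is named, and a barrier is counted from the minimum at the reactant end of the path, and bond orders are Wiberg bond orders in the IAO basis. The place to begin is the reactant end, where the two bonds to watch are the one from C8 to the cyanate oxygen and the gap between nitrogen and the methylene carbon: 2% into the stretch of the path in which the bonds change, the electronic energy at B3LYP-D3(BJ)/def2-SVP in the gas phase stands at 4.2 kcal/mol above the minimum at the reactant end of the path; N9-C6 is 3.01 Å long (bond order 0.01), O7-C8 is 1.58 Å long (0.71). The top of the climb comes next, and the calculation places there a 9.9 kcal/mol barrier in electronic energy above the minimum at the reactant end of the path at B3LYP-D3(BJ)/def2-SVP in the gas phase. On the same geometries, a second level yields a 14.9 kcal/mol barrier in electronic energy above the minimum at the reactant end of the path at ωB97M-V/def2-TZVP//B3LYP-D3(BJ)/def2-SVP in the gas phase. As for the height, the blind forecast of 17.0 kcal/mol for the barrier in electronic energy above the minimum at the reactant end of the path at B3LYP-D3(BJ)/def2-SVP in the gas phase came out 7.1 kcal/mol too high. Where does this summit lie along the stretch? The blind forecast that the transition state would be early holds: judged by how far the bond changes have come, the transition state is early. Beyond the saddle point the same two distances are worth reading again, now on the product side: 76% into the stretch of the path in which the bonds change, the electronic energy at B3LYP-D3(BJ)/def2-SVP in the gas phase stands at 1.3 kcal/mol below the minimum at the reactant end of the path; N9-C6 is 1.91 Å long (bond order 0.58), O7-C8 is 2.59 Å long (0.04). The sequence of the two bonds: the blind forecast that O7-C8 would change before N9-C6 along the path holds: along the path O7-C8 changes before N9-C6. On the number of passages, the forecast that the path would run in one stage holds: the path has a single stage.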